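The forecaster saw two drawn molecules, the list of bonds that change, and the level and medium of the calculation. It saw no energy, no length and no bond order. Partner A is `[H]/[N:2]=[O+:1]/[CH2-:4]`, which bears O1, N2 and C4, and partner B is `[H]/N=[CH:8]\C`, which bears H8 and C8.

What do the structures alone say? In partner A a positively charged O1 sits between N2, to which it is drawn doubly bonded, and C4, a methylene end drawn with a negative formal charge. In partner B the imine carbon C8 carries H8 and a methyl group. On the way to `[H]/N=[C:8](\C)[CH2:4][O:1][NH2:2]` the bond C4-C8 forms, N2-H8 forms, and C8-H8 breaks.

How did the forecaster reason toward a barrier? The forecaster reasoned that the carbanionic C4 would be a potent nucleophile and that the imine carbon C8 could accept it. It reasoned that the charge-separated partner A should be high in energy, and that the neutral product should be much more stable. The forecaster concluded that the barrier should therefore be low.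

What look of the saddle point did it infer? The forecaster expected an early transition state. It expected the new carbon-carbon bond to be still long there. The forecaster thought the carbon-hydrogen bond would be only slightly stretched, since it pictured the hydrogen transfer to nitrogen trailing the attack at carbon.

Now to the optimised geometry, starting with the new carbon-carbon contact. The saddle point has a C4-C8 distance of 2.05 Å at the transition state, and the path ends with a C4-C8 distance of 1.52 Å at the product end of the path. On this distance, the blind forecast of 2.20 Å for C4-C8 at the transition state came out 0.15 Å too long, which counts as a hit.

The next bond to ask about is the one that gives up its hydrogen. The path starts with a C8-H8 distance of 1.11 Å at the reactant end of the path and passes through a C8-H8 distance of 1.21 Å at the transition state. The forecast of 1.30 Å for C8-H8 came out 0.09 Å too long, which counts as a hit.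

Where is the hydrogen with respect to its new home? The calculation finds an N2-H8 distance of 1.60 Å, against an N2-H8 distance of 1.02 Å at the product end of the path.

How high is the saddle point? A word on conventions comes before any energy: energies are given in electronic energy at ωB97M-V/def2-TZVP//B3LYP-D3(BJ)/def2-SVP in the gas phase, unless something else is named, and a barrier is counted from the separated molecules. The geometry level by itself yields a barrier in electronic energy above the separated molecules at B3LYP-D3(BJ)/def2-SVP in the gas phase that comes to 7.9 kcal/mol. Its make-up is this: the 13.8 kcal/mol of electronic energy to distort partner A, the 12.2 kcal/mol of electronic energy to distort partner B and the electronic interaction energy of -18.1 kcal/mol between them add up to the barrier of 7.9 kcal/mol in electronic energy above the separated molecules at B3LYP-D3(BJ)/def2-SVP in the gas phase. The single-point energy on the same geometry gives a barrier in electronic energy above the separated molecules at ωB97M-V/def2-TZVP//B3LYP-D3(BJ)/def2-SVP in the gas phase that comes to 11.4 kcal/mol. As to the height, the blind forecast of 12.0 kcal/mol for the barrier in electronic energy above the separated molecules at ωB97M-V/def2-TZVP//B3LYP-D3(BJ)/def2-SVP in the gas phase came out 0.6 kcal/mol too high, which counts as a hit.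

How far have the bonds come at that point? For what follows, the bond orders are of Wiberg's kind, in the IAO basis and the charges are IAO charges, at B3LYP-D3(BJ)/def2-SVP. In these terms C4-C8 has made 41% of its change in bond order at the transition state, while N2-H8 has made 27% of its change in bond order and C8-H8 has made 27% of its change in bond order. For the two bonds to hydrogen, at the transition state, C8-H8 and N2-H8 are about equally far along, and along the path C8-H8 and N2-H8 change together. Over the whole set, on average the three forming and breaking bonds stand at 32% of their change in bond order at the transition state. That leaves the position of the saddle point on the path: the blind forecast that the transition state would be early holds: the transition state is early.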